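Take the molecule at the reactant end of the path, with every drawn bond in place. In `O=C(c1ccco1)[N:4]1[CH:5]=[CH:6][CH2:7]1` a four-membered ring holds N4, C5, C6 and C7. C5 and C6 are joined by a double bond, C7 is a methylene carbon bonded to C6 and to N4, and N4 also carries the acyl group, a carbonyl carbon that bears a furan ring through the ring carbon next to the oxygen. The reaction as drawn is `O=C(c1ccco1)[N:4]1[CH:5]=[CH:6][CH2:7]1>>O=C(c1ccco1)/[N:4]=[CH:5]/[CH:6]=[CH2:7]`.

The step drawn here, read from left to right, is a ring opening of N-acyl-2-azetines to N-acyl-1-azadienes.

On the right-hand side the ring is gone: N4, C5, C6 and C7 form an open chain, with C7 as its methylene end, and the acyl group stays on N4. The carbonyl group and the furan ring appear alike on both sides. In the drawing N4-C7 breaks. N4-C5 rises to a double bond, C6-C7 rises to a double bond, and C5-C6 drops to a single bond. The structures leave open how high the path climbs, where the transition state lies and how N4-C7 stands there.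

The level is B3LYP-D3(BJ)/def2-SVP in the gas phase, the energies are given in electronic energy and a barrier is counted from the minimum at the reactant end of the path, unless something else is named. By bond order is meant the Wiberg bond order in the IAO basis, by charge the IAO charge.

The bond to look at is N4-C7, the one drawn as breaking. As computed, the point at 4% of the stretch of the path in which the bonds change has an electronic energy at B3LYP-D3(BJ)/def2-SVP in the gas phase of 9.1 kcal/mol above the minimum at the reactant end of the path, with 1.63 Å for N4-C7 (bond order 0.90).

With N4 and C7 still in view, the next matter is the top of the path. Where does the transition state lie? The transition state is reached at 57% of the stretch of the path in which the bonds change. How high does the path stand there? The calculation gives a barrier that comes to 33.2 kcal/mol in electronic energy above the minimum at the reactant end of the path at B3LYP-D3(BJ)/def2-SVP in the gas phase. Beside it stands a barrier that comes to 35.2 kcal/mol in electronic energy above the minimum at the reactant end of the path at ωB97M-V/def2-TZVP//B3LYP-D3(BJ)/def2-SVP in the gas phase.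

Is the transition state early, central or late by the bond order of N4-C7? Early or late is judged here by the bond order: the breaking bond has come 48% of its way at the transition state (early under 40%, late over 60%), which makes it central; the place on the way, in per cent of the stretch, is a second measure. At what point of the stretch is N4-C7 halfway through its change? N4-C7 reaches half of its change at 59% of the stretch of the path in which the bonds change. The path has a single stage.

The same bond, N4-C7, deserves a second look. In the calculation, the point at 98% of the stretch of the path in which the bonds change has an electronic energy at B3LYP-D3(BJ)/def2-SVP in the gas phase of 16.9 kcal/mol above the minimum at the reactant end of the path, with 2.33 Å for N4-C7 (bond order 0.15).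

From the point at 98% of that stretch the energy has 27.0 kcal/mol yet to fall to the minimum at the product end of the path. The step has a reaction energy that comes to -10.1 kcal/mol in electronic energy between the minima at the two ends of the path at B3LYP-D3(BJ)/def2-SVP in the gas phase.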